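Look first at what sits around the reacting atoms in `C[C@H:6]([O:7][CH3:3])[CH:4]=[O:9]`. C6 carries a methyl group, the aldehyde carbon C4 and the ether oxygen O7. O7 in turn carries the methyl carbon C3, and H3 is one of the hydrogens on C3. The aldehyde oxygen O9 is double-bonded to C4. The products are `[O:7]=[CH2:3]` and `C/[CH:6]=[CH:4]/[OH:9]`.

Which bonds have to change? O9-H3 forms. C3-H3 breaks, and O7-C6 breaks as well. In the drawings C3-O7 rises to a double bond, C6-C4 rises to a double bond, and C4-O9 drops to a single bond. Count the atoms involved, H3, C3, O7, C6, C4 and O9, and you have the ring of six atoms at the transition state.

What would you say without a computer? A forecaster who saw only the structures reasoned from related fragmentations of alkoxy carbonyl compounds and allyl ethers. The forecaster thought that the ether oxygen next to C3 should make the hydrogen easier to remove, and that the strong new bond to oxygen and the methyl group on C6 should help too. Against this, the forecaster argued that the enol product and the weak basicity of the aldehyde oxygen should add to the cost. For the geometry, it reasoned that the hydrogen should sit near the middle between its two partners or slightly beyond. The forecaster expected the carbon-oxygen bond to be strongly stretched, and it inferred that O7-C6 should be further along than O9-H3 at the saddle point.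

Bond orders (Wiberg, IAO basis) and IAO charges are ours, at B3LYP-D3(BJ)/def2-SVP on the geometries of the data set of Grambow, Pattanaik and Green, as is any energy named at that level. The saddle point and the energies at ωB97X-D3/def2-TZVP are that set's own: electronic energies in the gas phase, each side as the set optimised it, the molecules of a side together as one complex. The set checked that the motion of the imaginary mode fits the bonds that change, and it reports no path followed down from the saddle point.

How long are the three bonds at the saddle point? The optimised structure has lengths of 1.20 Å for O9-H3 and 1.37 Å for C3-H3 and 1.94 Å for O7-C6 at the transition state. For the new bond to oxygen, the forecast of 1.28 Å for O9-H3 was 0.08 Å too long, which counts as a hit. The forecast of 1.95 Å for O7-C6 was 0.01 Å too long, which counts as a hit.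

How far has each bond come? In shares of bond order, O9-H3 has made 59% of its change in bond order, and O7-C6 has made 58% of its change in bond order. Setting these two side by side: the blind forecast that O7-C6 would be further along than O9-H3 at the transition state does not hold: O9-H3 and O7-C6 are about equally far along at the transition state. The other breaking bond comes next: C3-H3 has made 57% of its change in bond order at the transition state. As for where the saddle point lies between the two sides, the transition state is central.

What does the hydrogen look like in this ring? The charge analysis assigns a charge of 0.12 e on H3 in the reactant and a charge of 0.24 e on H3 at the transition state. The vibrational analysis shows a single imaginary frequency of 1507i cm-1.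

Now, how high is the climb? The calculation finds a 61.7 kcal/mol barrier above the reactant. On that height, the blind forecast of 54.0 kcal/mol for the barrier was 7.7 kcal/mol too low. Comparing the two sides yields a reaction energy that comes to 13.4 kcal/mol. The way back has a reverse barrier of 48.3 kcal/mol above the products' complex.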